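`C[N:9]=[N+:5]=[N-:1].CC(C)O[C:7]1=[CH:4]CCC1`

A methyl group sits on N9 of `C[N:9]=[N+:5]=[N-:1]`, and at the other end of the three-nitrogen chain stands N1, which bears no substituent and carries the formal negative charge, while N5 between them carries the formal positive one. In `CC(C)O[C:7]1=[CH:4]CCC1`, a ring of five carbon atoms, an isopropoxy group sits on C7, and the ring double bond joins C7 to C4, which bears one hydrogen. Two bonds form in either orientation of the pair, and the orientations differ in which nitrogen meets which carbon. On the isopropoxy-bearing carbon at terminal nitrogen path, `C[N:9]=[N+:5]=[N-:1].CC(C)O[C:7]1=[CH:4]CCC1>>CC(C)O[C@@:7]12CCC[C@@H:4]1[N:9](C)[N:5]=[N:1]2`, N9-C4 and N1-C7 form, and the product is `CC(C)O[C@@]12CCC[C@@H]1N(C)N=N2`. On the isopropoxy-bearing carbon at substituted nitrogen path, `C[N:9]=[N+:5]=[N-:1].CC(C)O[C:7]1=[CH:4]CCC1>>CC(C)O[C@:7]12CCC[C@H:4]1[N:1]=[N:5][N:9]2C`, N9-C7 and N1-C4 form, and the product is `CC(C)O[C@:7]12CCC[C@H:4]1[N:1]=[N:5][N:9]2C`. Both products hold a new ring of five atoms, made of the three nitrogens with C4 and C7, fused to the carbon ring. In both, C4-C7 drops to a single bond, and N9-N5 drops to a single bond as well.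

From the structures alone, the forecaster reasoned that the oxygen lone pair would push electron density onto C4. C4 should then be the nucleophilic end of the double bond, and C7 should be the less nucleophilic end. The forecaster thought that the azide would accept electrons most readily at N1, and that N9 would be the weaker acceptor. It reasoned that the best donor end should pair with the best acceptor end. That pairing would bond C4 to N1 and leave N9 to close onto C7. The forecaster expected that the isopropoxy-bearing carbon at substituted nitrogen path would win by a clear margin.

The setting, unless another is named: electronic energy, ωB97M-V/def2-TZVP//B3LYP-D3(BJ)/def2-SVP, the gas phase, with a barrier measured from the separated molecules. For the order of the two barriers, the blind forecast that the isopropoxy-bearing carbon at substituted nitrogen path would have the lower barrier holds: the barrier in electronic energy above the separated molecules at ωB97M-V/def2-TZVP//B3LYP-D3(BJ)/def2-SVP in the gas phase on the isopropoxy-bearing carbon at terminal nitrogen path, 23.1 kcal/mol, is higher than that on the isopropoxy-bearing carbon at substituted nitrogen path, 19.2 kcal/mol. The blind forecast of 4.0 kcal/mol for the gap by which the isopropoxy-bearing carbon at substituted nitrogen path would lie below the other, both barriers taken in electronic energy above the separated molecules at ωB97M-V/def2-TZVP//B3LYP-D3(BJ)/def2-SVP in the gas phase, came out 0.1 kcal/mol too large, which counts as a hit.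

The isopropoxy-bearing carbon at substituted nitrogen path is favoured over the isopropoxy-bearing carbon at terminal nitrogen path, of the paths computed. In the calculation, the barrier in electronic energy above the separated molecules at ωB97M-V/def2-TZVP//B3LYP-D3(BJ)/def2-SVP in the gas phase of the isopropoxy-bearing carbon at substituted nitrogen path lies 3.9 kcal/mol below that of the isopropoxy-bearing carbon at terminal nitrogen path. For comparison, the barrier in electronic energy above the separated molecules at B3LYP-D3(BJ)/def2-SVP in the gas phase on the isopropoxy-bearing carbon at terminal nitrogen path, 16.2 kcal/mol, is higher than that on the isopropoxy-bearing carbon at substituted nitrogen path, 12.0 kcal/mol. On the product side, the reaction energy in electronic energy between the separate, relaxed molecules of the two sides at ωB97M-V/def2-TZVP//B3LYP-D3(BJ)/def2-SVP in the gas phase on the isopropoxy-bearing carbon at terminal nitrogen path, -33.9 kcal/mol, and that on the isopropoxy-bearing carbon at substituted nitrogen path, -34.6 kcal/mol, are about the same.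

The two transition states share one shape: the reacting atoms form a ring of five atoms. The charges are IAO charges and the bond orders are of Wiberg's kind, in the IAO basis, at B3LYP-D3(BJ)/def2-SVP. With those measures in hand, the next question is how far each new bond has come. The transition state is early in both paths. Of the new bonds, N9-C4 has made 32% of its change in bond order at the transition state of the isopropoxy-bearing carbon at terminal nitrogen path, and N1-C7 has made 32% of its change in bond order. N9-C4 and N1-C7 are about equally far along at the transition state of the isopropoxy-bearing carbon at terminal nitrogen path. Turning to the other path, N9-C7 has made 24% of its change in bond order at the transition state of the isopropoxy-bearing carbon at substituted nitrogen path, and N1-C4 has made 41% of its change in bond order. At the transition state of the isopropoxy-bearing carbon at substituted nitrogen path, N9-C7 is less advanced than N1-C4.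

Charge is the next question. On the ring carbons, the calculation places C4 with a charge of -0.14 e at the transition state of the isopropoxy-bearing carbon at terminal nitrogen path and C7 with a charge of 0.19 e. The other path has C4 with a charge of -0.20 e at the transition state of the isopropoxy-bearing carbon at substituted nitrogen path and C7 with a charge of 0.25 e. Among the nitrogens, the charge on N1 at the transition state of the isopropoxy-bearing carbon at terminal nitrogen path, -0.23 e, and that at the transition state of the isopropoxy-bearing carbon at substituted nitrogen path, -0.21 e, are about the same. At N9, the charge on N9 at the transition state of the isopropoxy-bearing carbon at substituted nitrogen path, -0.26 e, is more negative than that at the transition state of the isopropoxy-bearing carbon at terminal nitrogen path, -0.21 e. Does the charge on N9 at the transition state go along with the barrier in this pair? In this pair the lower barrier in electronic energy above the separated molecules at ωB97M-V/def2-TZVP//B3LYP-D3(BJ)/def2-SVP in the gas phase goes with the more negative charge on N9 at the transition state.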